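Question: in the step `O=[N+]([O-])c1ccc(C[C:6]#[CH:3])cc1.Cl[B:5](Cl)[Cl:9]>>O=[N+]([O-])c1ccc(C/[C:6](=[CH:3]/[Cl:9])[B:5](Cl)Cl)cc1`, which bonds change between which atoms, and what stands at those atoms at each end of the step?

C6-B5 and C3-Cl9 have to be made, and B5-Cl9 has to be broken. As drawn, from left to right, this step is a haloboration of an alkyne, boron and the halogen adding to one side over four centres.

One molecule is a terminal alkyne: C6 and C3 are joined by a triple bond, C3 carries one hydrogen, and C6 carries a methylene group. That methylene group links the alkyne to a benzene ring, and the ring bears a nitro group para to it, with a formal plus charge on its nitrogen and a formal minus charge on one of its oxygens. The other molecule is boron trichloride, in which B5 has three chlorine atoms, Cl9 among them, and no fourth substituent. Cl9 passes from B5 to C3. In the product, B5 is a three-coordinate boron again, bonded to C6 and two chlorine atoms. The C6-C3 triple bond becomes a double bond. C3 now holds hydrogen and Cl9, while C6 holds B5 and the methylene group. As drawn, Cl9 and the methylene group lie trans across the double bond, which places Cl9 and B5 cis.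

No structure was relaxed in a solvent model: each such model acts on the gas-phase geometries as they are; all barriers rest on electronic energies from B3LYP-D3(BJ)/def2-SVP; as its zero a barrier has the separated molecules. In the gas phase this step's barrier is 14.2 kcal/mol; in a conductor-like polarizable continuum model of toluene it is 12.1 kcal/mol, and the shift is -2.1 kcal/mol. In the class as counted, 87 steps, the shifts centre on a median of -1.9 kcal/mol, with eight of ten inside -3.0 kcal/mol to -0.9 kcal/mol; this step is one of the counted; it lies within that span. When a further step of the class is taken up, the barrier in the conductor-like model of toluene is estimated as the one in the gas phase less 1.9 kcal/mol; the margin that goes with the estimate is 1.1 kcal/mol (so far does the span reach from its median); such a margin leaves the continuum model's own error aside; with 1.1 kcal/mol of margin on 1.9 kcal/mol, eight cases of ten share the sign of the shift, while its size runs from -3.0 kcal/mol to -0.9 kcal/mol: which way is settled, how far is not. On the present step 14.2 kcal/mol less 1.9 kcal/mol comes out at 12.3 kcal/mol, beside 12.1 kcal/mol computed in the conductor-like model of toluene, so that 0.2 kcal/mol lies between the two, inside the margin; the barrier in the gas phase, left as it is, lies 2.1 kcal/mol from the value computed in the conductor-like model of toluene.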